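`CC(=O)O/[CH:7]=[CH:4]/[CH2:9][O:6][CH:8]=[CH2:3]`

The question is what happens to the barrier of this rearrangement when the group on C7 is an acetoxy group in one member and a tert-butyl group in the other.

The acetoxy member starts from `[CH2:3]=[CH:8][O:6][CH2:9]/[CH:4]=[CH:7]/OC(C)=O`, the tert-butyl member from `[CH2:3]=[CH:8][O:6][CH2:9]/[CH:4]=[CH:7]/C(C)(C)C`. In both, O6 joins a vinyl end, made of C8 and C3, to an allyl part, made of C9, C4 and C7. The varied group sits on C7, an atom that gains a bond. C3-C7 forms and O6-C9 breaks in the same step. C3-C8 drops to a single bond, C8-O6 rises to a double bond, C4-C7 drops to a single bond and C9-C4 rises to a double bond. The acetoxy product is `[CH2:9]=[CH:4][C@@H:7]([CH2:3][CH:8]=[O:6])OC(C)=O`, the tert-butyl product `[CH2:9]=[CH:4][C@H:7]([CH2:3][CH:8]=[O:6])C(C)(C)C`, each with the varied group still on C7. In both members the reacting atoms form a ring of six atoms at the transition state, in a chair.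

The forecaster reasoned that the allyl part would carry partial positive charge at the chair transition state. The forecaster argued that an oxygen on C7 could donate lone-pair density into that charge. That donation should stabilise the transition state relative to the reactant. The forecaster expected the inductive pull of the acetoxy group to offset part of the benefit. The tert-butyl group would offer no such stabilisation. The forecaster pictured the tert-butyl group as a heavy load on a carbon that would turn from planar to tetrahedral. That load should raise the energy of the transition state. The forecaster expected the acetoxy member to have the lower barrier. The forecaster guessed a figure for the gap as well.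

The level is ωB97M-V/def2-TZVP//B3LYP-D3(BJ)/def2-SVP in the gas phase and the energies are given in electronic energy, unless something else is named; a barrier is counted from the reactant at its lowest located minimum. On the order of the two members, the blind forecast that the acetoxy member would have the lower barrier holds: the barrier in electronic energy above the reactant at its lowest located minimum at ωB97M-V/def2-TZVP//B3LYP-D3(BJ)/def2-SVP in the gas phase for the acetoxy member, 32.7 kcal/mol, is lower than that for the tert-butyl member, 34.5 kcal/mol. The blind forecast of 2.0 kcal/mol for the gap by which the acetoxy member would lie below the other, both barriers taken in electronic energy above the reactant at its lowest located minimum at ωB97M-V/def2-TZVP//B3LYP-D3(BJ)/def2-SVP in the gas phase, came out 0.2 kcal/mol too large, which counts as a hit. Set side by side, the barrier in electronic energy above the reactant at its lowest located minimum at ωB97M-V/def2-TZVP//B3LYP-D3(BJ)/def2-SVP in the gas phase of the acetoxy member lies 1.8 kcal/mol below that of the tert-butyl member.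

Now the two transition states. The varied group stands on C7. The bond to look at now is C3-C7, the new bond at that atom. The optimised structures have C3-C7 at 2.35 Å at the transition state of the acetoxy member and C3-C7 at 2.38 Å at the transition state of the tert-butyl member.

The bond to look at then is O6-C9, the one that breaks. Here by bond order is meant the Wiberg bond order in the IAO basis, at B3LYP-D3(BJ)/def2-SVP. The two members are about the same in the O6-C9 distance, the mean share of their change in bond order that the two forming and breaking bonds have made and the synchronicity, all at the transition state.

Each member can now be read on its own. At the transition state of the acetoxy member, O6-C9 is further along than C3-C7, and O6-C9 is further along than C3-C7 at the transition state of the tert-butyl member. On the position along the path, the transition state is central in both members.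

The step ends in the two products. For these, the reaction energy in electronic energy between the separate, relaxed molecules of the two sides at ωB97M-V/def2-TZVP//B3LYP-D3(BJ)/def2-SVP in the gas phase for the acetoxy member, -16.8 kcal/mol, is lower than that for the tert-butyl member, -14.1 kcal/mol.

There remains the level used for the geometries: the barrier in electronic energy above the reactant at its lowest located minimum at B3LYP-D3(BJ)/def2-SVP in the gas phase for the acetoxy member, 27.0 kcal/mol, is lower than that for the tert-butyl member, 28.8 kcal/mol.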